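`C=C/[CH:5]=[CH:4]\[CH:2]=[CH:3]/[CH2:7]c1ccc([N+](=O)[O-])cc1`

The question is what exchanging the 4-nitrophenyl group on C7 for a trifluoromethyl group does to the shift of hydrogen H7 from C7 to C5. The two reactants, `C=C/[CH:5]=[CH:4]\[CH:2]=[CH:3]/[CH2:7]c1ccc([N+](=O)[O-])cc1` and `C=C/[CH:5]=[CH:4]\[CH:2]=[CH:3]/[CH2:7]C(F)(F)F`, share one chain of carbons and differ only in the group on C7. That carbon is saturated and bears H7, and the varied group is bonded directly to it. In the 4-nitrophenyl member C7 carries a six-membered carbon ring with a nitro group at the para position; in the trifluoromethyl member it carries a carbon with three fluorines. The step breaks H7-C7 and forms H7-C5. C7-C3 and C2-C4 rise to double bonds, while C3-C2 and C4-C5 drop to single bonds. The varied group sits on an atom that loses a bond to hydrogen; in the products it stands on a doubly bonded carbon.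

The forecaster reasoned that the aryl ring could spread electron density from the loosening bond at C7 over its pi system. It expected the para nitro group to pull that density further out. The forecaster thought the trifluoromethyl group could not conjugate and would withdraw only through the sigma framework. The forecaster also expected conjugation in the aryl product to help the transition state. The forecaster concluded that the 4-nitrophenyl member would have the lower barrier and guessed a size for the gap.

Barriers are counted from the reactant at its lowest located minimum; unless something else is named they are given in electronic energy, in the gas phase, at ωB97M-V/def2-TZVP//B3LYP-D3(BJ)/def2-SVP. The blind forecast that the 4-nitrophenyl member would have the lower barrier holds: the barrier in electronic energy above the reactant at its lowest located minimum at ωB97M-V/def2-TZVP//B3LYP-D3(BJ)/def2-SVP in the gas phase for the 4-nitrophenyl member, 38.9 kcal/mol, is lower than that for the trifluoromethyl member, 42.6 kcal/mol. On the size of the difference, the blind forecast of 3.0 kcal/mol for the gap by which the 4-nitrophenyl member would lie below the other, both barriers taken in electronic energy above the reactant at its lowest located minimum at ωB97M-V/def2-TZVP//B3LYP-D3(BJ)/def2-SVP in the gas phase, came out 0.7 kcal/mol too small, which counts as a hit. As the calculation has it, the barrier in electronic energy above the reactant at its lowest located minimum at ωB97M-V/def2-TZVP//B3LYP-D3(BJ)/def2-SVP in the gas phase of the 4-nitrophenyl member lies 3.7 kcal/mol below that of the trifluoromethyl member.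

The varied group stands on C7. The bond to ask about next is H7-C7, and then H7-C5. Bond orders are Wiberg bond orders in the IAO basis, at B3LYP-D3(BJ)/def2-SVP. Hydrogen H7 stands between C7 and C5 in both optimised structures: H7-C5 at the transition state of the 4-nitrophenyl member, 1.48 Å, is longer than H7-C7, 1.42 Å, while H7-C5 at the transition state of the trifluoromethyl member, 1.45 Å, and H7-C7, 1.44 Å, are about the same. At the transition state of the trifluoromethyl member, H7-C7 and H7-C5 are about equally far along. Set side by side, the two members are about the same in the H7-C7 distance, the share of its change in bond order that H7-C5 has made and the share of its change in bond order that H7-C7 has made, all at the transition state. Along the path, the transition state is central in both members.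

As for where the step ends, the reaction energy in electronic energy between the separate, relaxed molecules of the two sides at ωB97M-V/def2-TZVP//B3LYP-D3(BJ)/def2-SVP in the gas phase for the 4-nitrophenyl member, 0.7 kcal/mol, is lower than that for the trifluoromethyl member, 5.5 kcal/mol. The calculation adds that the barrier in electronic energy above the reactant at its lowest located minimum at B3LYP-D3(BJ)/def2-SVP in the gas phase for the trifluoromethyl member, 40.3 kcal/mol, is higher than that for the 4-nitrophenyl member, 35.7 kcal/mol.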